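The reactant `[H]/[O+]=[C:8]1/[N:9]=[N:6][N:4]([CH2-:7])[CH2:1]1` is drawn as a five-membered ring. Going round it, the methylene carbon C1 is joined to N4, N4 to N6, N6 to N9, N9 to C8, and C8 back to C1. Two groups hang outside the ring: C8 carries a protonated oxygen drawn with a positive formal charge, and N4 carries the methylene carbon C7, drawn with a negative formal charge. The product `O[C:8](/[N:9]=[N:6]\[N:4]=[CH2:7])=[CH2:1]` is an open chain that holds the same atoms, with a hydroxyl group on C8. Only one bond has to go to get from the one drawing to the other: C1-N4 breaks, and the ring opens at that point. The neighbouring bonds are redrawn in the same step. C7-N4 rises to a double bond, which leaves N4 with a terminal methylene group. C8-C1 rises to a double bond, which turns C1 into a second terminal methylene group next to the hydroxyl-bearing carbon. The bond from C8 to the oxygen drops to a single bond. Both formal charges of the reactant are gone in the product as drawn. At the saddle point the reacting atoms form a ring of five atoms. How high does this saddle point lie above the ring compound? Where does the open chain come out against the ring? And by how much does the barrier move when the energies are taken again at other levels on the same set of optimised structures? On convention, what follows is electronic energy at B3LYP-D3(BJ)/def2-SVP in the gas phase wherever nothing else is named, with each barrier counted from the minimum at the reactant end of the path. For the ring opening the calculation finds a 21.9 kcal/mol barrier in electronic energy above the minimum at the reactant end of the path at B3LYP-D3(BJ)/def2-SVP in the gas phase. The open chain is reached with a reaction energy of 3.3 kcal/mol in electronic energy between the minima at the two ends of the path at B3LYP-D3(BJ)/def2-SVP in the gas phase. The next level carries the same name apart from the correction term, and there the step has a 21.9 kcal/mol barrier in electronic energy above the minimum at the reactant end of the path at B3LYP/def2-SVP//B3LYP-D3(BJ)/def2-SVP in the gas phase. Set against the starting value, in electronic energy in the gas phase, the change from B3LYP-D3(BJ)/def2-SVP to B3LYP/def2-SVP//B3LYP-D3(BJ)/def2-SVP moves the barrier, counted from the minimum at the reactant end of the path, by 0.0 kcal/mol, which counts as about the same. The two ends of the path are separated by a reaction energy of 3.0 kcal/mol in electronic energy between the minima at the two ends of the path at B3LYP/def2-SVP//B3LYP-D3(BJ)/def2-SVP in the gas phase. The remaining level yields a 26.8 kcal/mol barrier in electronic energy above the minimum at the reactant end of the path at M06-2X/def2-TZVP//B3LYP-D3(BJ)/def2-SVP in the gas phase. Its energy balance is a reaction energy of 2.2 kcal/mol in electronic energy between the minima at the two ends of the path at M06-2X/def2-TZVP//B3LYP-D3(BJ)/def2-SVP in the gas phase. As for the shift, in electronic energy in the gas phase, the change from B3LYP-D3(BJ)/def2-SVP to M06-2X/def2-TZVP//B3LYP-D3(BJ)/def2-SVP raises the barrier, counted from the minimum at the reactant end of the path, by 4.8 kcal/mol.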